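`COc1ccc([N:8]=[N+:4]=[N-:3])cc1.N#C/[CH:6]=[CH:2]\C#N`

How high is the barrier of this step, when one saddle point seems to carry so many numbers?

Begin with the ring of five atoms in which the bonds change, N8, N4, N3, C2 and C6, and read them off the reaction as drawn: `COc1ccc([N:8]=[N+:4]=[N-:3])cc1.N#C/[CH:6]=[CH:2]\C#N>>COc1ccc([N:8]2[N:4]=[N:3][C@H:2](C#N)[C@@H:6]2C#N)cc1`. As drawn, from left to right, this step is a 1,3-dipolar cycloaddition of an azide to an alkene. N8 carries the ring with the methoxy group, and C2 and C6 each carry a cyano group. Two bonds form, N8-C6 and N3-C2. C6-C2 drops to a single bond. N8-N4 drops to a single bond too. The drawn product holds a five-membered ring.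

Between these two ends lies one saddle point. Your question then splits in two: which kind of energy do we quote, and from which starting point do we count? Both choices are ours to make.

What follows is electronic energy at ωB97M-V/def2-TZVP on geometries from B3LYP-D3(BJ)/def2-SVP in the gas phase, with each barrier counted from the separated molecules, wherever nothing else is named. On that footing the saddle point stands at a barrier of 16.4 kcal/mol at ωB97M-V/def2-TZVP//B3LYP-D3(BJ)/def2-SVP in the gas phase, in electronic energy, above the separated molecules. Now walk through the kinds of energy one at a time, keeping the same zero.

With zero-point energy included, the step shows a barrier of 17.2 kcal/mol at ωB97M-V/def2-TZVP//B3LYP-D3(BJ)/def2-SVP in the gas phase, in electronic energy with zero-point energy, above the separated molecules. Enthalpy comes next, with a barrier of 16.8 kcal/mol at ωB97M-V/def2-TZVP//B3LYP-D3(BJ)/def2-SVP in the gas phase, in enthalpy, above the separated molecules. Free energy is the next kind, and the harmonic treatment gives a barrier of 29.6 kcal/mol at ωB97M-V/def2-TZVP//B3LYP-D3(BJ)/def2-SVP in the gas phase, in free energy (harmonic, 1 atm), above the separated molecules. The low modes can also be handled differently, and then the calculation has a barrier of 30.8 kcal/mol at ωB97M-V/def2-TZVP//B3LYP-D3(BJ)/def2-SVP in the gas phase, in free energy (low modes after Grimme, 1 atm), above the separated molecules. The standard state of a free energy among dissolved molecules names the fixed concentration of each species to which that free energy refers. Taken to that reference, the harmonic free energy comes to a barrier of 27.7 kcal/mol at ωB97M-V/def2-TZVP//B3LYP-D3(BJ)/def2-SVP in the gas phase, in free energy (harmonic, 1 M), above the separated molecules. The low-mode treatment on the same reference gives a barrier of 28.9 kcal/mol at ωB97M-V/def2-TZVP//B3LYP-D3(BJ)/def2-SVP in the gas phase, in free energy (low modes after Grimme, 1 M), above the separated molecules.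

So far every count began at the separated molecules. What if it begins where the two partners already form a complex? That complex is the minimum at the reactant end of the path, and from there the saddle point stands at a barrier of 24.0 kcal/mol at ωB97M-V/def2-TZVP//B3LYP-D3(BJ)/def2-SVP in the gas phase, in electronic energy, above the complex of the two partners. In free energy, from that same minimum, the path shows a barrier of 25.9 kcal/mol at ωB97M-V/def2-TZVP//B3LYP-D3(BJ)/def2-SVP in the gas phase, in free energy (harmonic, 1 M), above the complex of the two partners.

The gap between the two zeros deserves a word of its own. Counted from the complex of the two partners the barrier in electronic energy at B3LYP-D3(BJ)/def2-SVP in the gas phase is 9.4 kcal/mol higher than counted from the separated molecules. The depth of the complex is no sharp number here: in a double-zeta basis close partners borrow each other's basis functions, and that lowers both the complex and the transition state by a few kcal/mol against the separated molecules. That remark belongs to the gap just named.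

What remains is where the step leads, to `COc1ccc(N2N=N[C@H](C#N)[C@@H]2C#N)cc1`. The path shows a reaction energy of -5.9 kcal/mol at B3LYP-D3(BJ)/def2-SVP in the gas phase, in electronic energy, between the minima at the two ends of the path. The step ends with a reaction energy of -12.9 kcal/mol at ωB97M-V/def2-TZVP//B3LYP-D3(BJ)/def2-SVP in the gas phase, in electronic energy, between the minima at the two ends of the path.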